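Both reactions start from the same azide, `C[N:2]=[N+:8]=[N-:4]`, whose N2 carries a methyl group and whose N4 is the bare terminal nitrogen. Its partner is `[CH2:3]=[C:5](CC)C(=O)OC` in the ethyl member and `[CH2:3]=[C:5](CO)C(=O)OC` in the hydroxymethyl member. In each alkene C3 is a plain methylene end, and C5 carries the methyl ester group and the group that varies. The two new bonds are N2-C3 and N4-C5. The varied group stands directly on C5, an atom that gains a bond. One carbon separates the oxygen of hydroxymethyl from C5.

What should this one change do? The forecaster reasoned that the two groups would take up nearly the same space and differ only electronically. It thought that ethyl would make the alkene a slightly poorer acceptor. It reasoned that the oxygen of hydroxymethyl would pull on the alkene and lower its empty orbital a little. The forecaster expected the hydroxyl hydrogen to point toward the azide nitrogens at the transition state and to stabilise that structure more than the isolated alkene. The forecaster expected the hydroxymethyl member to have the lower barrier, and it guessed how wide the gap would be.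

As for the barriers themselves, energies are given in electronic energy at ωB97M-V/def2-TZVP//B3LYP-D3(BJ)/def2-SVP in the gas phase, unless something else is named, and a barrier is counted from the separated molecules. The blind forecast that the hydroxymethyl member would have the lower barrier does not hold: the barrier in electronic energy above the separated molecules at ωB97M-V/def2-TZVP//B3LYP-D3(BJ)/def2-SVP in the gas phase for the hydroxymethyl member, 16.8 kcal/mol, is higher than that for the ethyl member, 15.7 kcal/mol. On the width of the gap, the blind forecast of 1.5 kcal/mol for the gap by which the hydroxymethyl member would lie below the other, both barriers taken in electronic energy above the separated molecules at ωB97M-V/def2-TZVP//B3LYP-D3(BJ)/def2-SVP in the gas phase, came out 2.6 kcal/mol too large. In the calculation, the barrier in electronic energy above the separated molecules at ωB97M-V/def2-TZVP//B3LYP-D3(BJ)/def2-SVP in the gas phase of the hydroxymethyl member lies 1.1 kcal/mol above that of the ethyl member.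

What does each transition state look like? Bond orders are Wiberg bond orders in the IAO basis and charges are IAO charges, at B3LYP-D3(BJ)/def2-SVP. The transition state is early in both members. The bond to ask about next is N4-C5, the one that reaches the substituted carbon. The two members are about the same in the N4-C5 distance, the charge on N2, the charge on N4 and the charge on C3, all at the transition state.

The other new bond is N2-C3, at the methylene end. Here N2-C3 at the transition state of the hydroxymethyl member, 2.00 Å, is shorter than that bond at the transition state of the ethyl member, 2.04 Å. And within each member, how do the two new bonds compare? N2-C3 at the transition state of the ethyl member, 2.04 Å, is shorter than N4-C5, 2.28 Å. N2-C3 at the transition state of the hydroxymethyl member, 2.00 Å, is shorter than N4-C5, 2.31 Å. At C5, the atom that bears the varied group, the charge on C5 at the transition state of the ethyl member, -0.07 e, is more positive than that at the transition state of the hydroxymethyl member, -0.10 e.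

The step closes a ring of five atoms in `CC[C@]1(C(=O)OC)CN(C)N=N1` and in `COC(=O)[C@@]1(CO)CN(C)N=N1`. For the whole step, the reaction energy in electronic energy between the separate, relaxed molecules of the two sides at ωB97M-V/def2-TZVP//B3LYP-D3(BJ)/def2-SVP in the gas phase for the ethyl member, -30.2 kcal/mol, is higher than that for the hydroxymethyl member, -31.3 kcal/mol.

One further pair of barriers remains. The barrier in electronic energy above the separated molecules at B3LYP-D3(BJ)/def2-SVP in the gas phase for the ethyl member, 10.2 kcal/mol, and that for the hydroxymethyl member, 10.7 kcal/mol, are about the same.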